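Student: In `C1C[C@]2(c3ccc(C4=Nc5c(N)ncnc5OC4(C)C)cc3)CC[C@@]1([CH:2]C)CC2.O=C([CH:7]=[CH2:6])OC>>c12N=C(C(C)(C)Oc1ncnc2N)c1ccc([C@]23CC[C@@]([C@@H:2](C)[CH2:6][CH:7]C(OC)=O)(CC3)CC2)cc1`, how close do the two reacting carbons come at the transition state, and how high does the barrier lie?

Tutor: Take the drawing atom by atom. In the substrate, C2 is the radical carbon; it carries one hydrogen, a methyl group and a bridgehead carbon of a bicyclic cage. The other bridgehead of the cage carries a benzene ring, and that ring carries the fused ring system with the amino group. In the methyl acrylate, C6 is the methylene end of the double bond and C7 bears the ester group.

The drawing shows an addition of a carbon radical to an alkene with an acceptor group.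

One bond forms, C2-C6, and none breaks as drawn. C6-C7 becomes a single bond. In the product, C7 carries the unpaired electron, right next to the ester group.

That leaves three questions. How far apart are C2 and C6 at the saddle? How far has C6-C7 stretched there? And what does the step cost?

The computation yields C2-C6 of length 2.33 Å at the saddle and a C6-C7 distance of 1.35 Å in the transition state. Beside these stands a C6-C7 distance of 1.33 Å at the reactant end. The new bond appears with C2-C6 at 1.56 Å at the path's end, next to a C6-C7 distance of 1.48 Å at the end of the path.

Now for the cost.

Behind both energies and geometries stands a neural network potential, OrbMol v2.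

For the energies, the scale is gas-phase electronic energy, from the two partners' complex. This step has a 4.3 kcal/mol barrier. The barrier is counted from a single conformer and arrangement of the partners, and a lower one may exist.

And how do the two sides of the step compare? They differ by a -24.3 kcal/mol reaction energy, from start to end of the path. The potential was fitted to ωB97M-V in def2-TZVPD.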